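Start with the trifluoromethyl member, `C[C@@:3]12[CH:7]=[CH:4][C@@H:10]([C:11](=O)[O:2]1)[C:9](C(F)(F)F)=[CH:6]2`. C3 carries a methyl group and the ring oxygen O2. C10 carries one hydrogen and the carbonyl carbon C11. Right next to C10 stands C9, the alkene carbon that bears the trifluoromethyl group, and its double-bond partner C6 is bonded to C3. So C3 and C10 are the two bridgeheads, and three bridges link them: C7 and C4 with a double bond between them, C6 and C9 with another, and O2 and C11 as the lactone. The all-carbon ring as drawn has six atoms.

What has to happen can be read from the reaction as drawn: `C[C@@:3]12[CH:7]=[CH:4][C@@H:10]([C:11](=O)[O:2]1)[C:9](C(F)(F)F)=[CH:6]2>>C[c:3]1[cH:7][cH:4][cH:10][c:9](C(F)(F)F)[cH:6]1.O=[C:11]=[O:2]`. Two bonds break, C10-C11 and C3-O2. Carbon dioxide leaves with C11 and O2, and the carbon ring ends up as a benzene ring with the methyl group on C3 and the trifluoromethyl group on C9.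

The other three members keep all of this and change the group on C9: the methoxy member `CO[C:9]1=[CH:6][C@@:3]2(C)[CH:7]=[CH:4][C@@H:10]1[C:11](=O)[O:2]2`, the hydroxymethyl member `C[C@:3]12[CH:7]=[CH:4][C@H:10]([C:11](=O)[O:2]1)[C:9](CO)=[CH:6]2` and the methylthio member `CS[C:9]1=[CH:6][C@:3]2(C)[CH:7]=[CH:4][C@H:10]1[C:11](=O)[O:2]2`. The labels stay the same in all four. The varied group sits on the neighbour of C10, and C6 stands between it and C3. Sorted by the atom bound to C9, the members fall into two pairs. The trifluoromethyl and hydroxymethyl members attach through a saturated carbon; the methoxy member attaches through oxygen and the methylthio member through sulfur.

The forecaster reasoned that the driving force would be common to all four members. It reasoned that the barrier order would then come from how each group interacts with the electronic character of the transition state. The forecaster assumed that the two bonds would break out of step, with the weaker and more polar carbon-oxygen bond running ahead. The departing carbon dioxide should then carry some negative charge, and the carbon framework should carry a compensating positive charge. That charge was expected to spread as an allylic cation that includes C9. A group on C9 able to donate electron density through lone pairs should stabilise the transition state directly, and a strongly withdrawing group should destabilise it. The forecaster expected that the methoxy group would be the strongest donor and would give the lowest barrier. The forecaster thought that the methylthio group would also donate but a little less, with the diffuse sulfur lone pairs overlapping less well with carbon. It judged that the hydroxymethyl group would sit close to neutral behind its saturated carbon. The trifluoromethyl group should withdraw strongly by induction, and it should give the highest barrier.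

Now for energies. Unless something else is named, an energy here is an electronic energy at ωB97M-V/def2-TZVP on geometries from B3LYP-D3(BJ)/def2-SVP in the gas phase, and a barrier is counted from the minimum at the reactant end of the path. The blind forecast that the barriers would rise in the order the methoxy member, the methylthio member, the hydroxymethyl member and the trifluoromethyl member holds as far as the calculation tells them apart: in rising order of the barrier in electronic energy above the minimum at the reactant end of the path at ωB97M-V/def2-TZVP//B3LYP-D3(BJ)/def2-SVP in the gas phase: the methylthio member, 14.8 kcal/mol, and the methoxy member, 15.2 kcal/mol, and the hydroxymethyl member, 15.8 kcal/mol, about the same; the trifluoromethyl member, 18.1 kcal/mol. Across the four members the calculation has a range of 3.3 kcal/mol between the lowest and the highest value of the barrier in electronic energy above the minimum at the reactant end of the path at ωB97M-V/def2-TZVP//B3LYP-D3(BJ)/def2-SVP in the gas phase in the series.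

What else moves from member to member? Take the reaction energy. In rising order of the reaction energy in electronic energy between the minima at the two ends of the path at ωB97M-V/def2-TZVP//B3LYP-D3(BJ)/def2-SVP in the gas phase: the trifluoromethyl member, -45.7 kcal/mol, and the methylthio member, -45.2 kcal/mol, and the hydroxymethyl member, -44.8 kcal/mol, about the same; the methoxy member, -42.7 kcal/mol.

Now the saddle-point geometries, one bond at a time. How stretched is C10-C11? In rising order of the length of C10-C11 at the transition state: the methylthio member, 1.67 Å, and the hydroxymethyl member, 1.68 Å, and the methoxy member, 1.70 Å, about the same; the trifluoromethyl member, 1.74 Å. For C3-O2 the optimised structures show a C3-O2 distance of 1.94 Å at the transition state of the trifluoromethyl member and a C3-O2 distance of 1.96 Å at the transition state of the methoxy member. The remaining pair has a C3-O2 distance of 1.93 Å at the transition state of the hydroxymethyl member and a C3-O2 distance of 1.94 Å at the transition state of the methylthio member.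

Next, how far the bonds have changed at that point. For this I use bond orders: the bond orders are of Wiberg's kind, in the IAO basis, at B3LYP-D3(BJ)/def2-SVP. The transition state is early in all four members. Member by member, on average the two breaking bonds stand at 39% of their change in bond order at the transition state of the trifluoromethyl member, and on average the two breaking bonds stand at 36% of their change in bond order at the transition state of the methoxy member. Likewise, on average the two breaking bonds stand at 34% of their change in bond order at the transition state of the hydroxymethyl member, and on average the two breaking bonds stand at 34% of their change in bond order at the transition state of the methylthio member.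

One quantity remains: how evenly do the two breaking bonds change? In rising order of the synchronicity at the transition state: the methylthio member, 0.55, and the hydroxymethyl member, 0.58, and the methoxy member, 0.59, about the same; the trifluoromethyl member, 0.70.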